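Of the four bonds that this step must make or break, how far has each come at the saddle point? The reaction as drawn is `c1n[cH:5][n:9][n:7][cH:3]1.c1cncc(C[C:2]#[CH:8])c1>>c1cncc(C[c:2]2[cH:3]cn[cH:5][cH:8]2)c1.[N:7]#[N:9]`. Partner A is `c1[cH:3][n:7][n:9][cH:5]n1`, which bears C3, C5, N7 and N9, and partner B is `[CH:8]#[C:2]Cc1cccnc1`, which bears C2 and C8. In partner A, a six-membered ring, C3 and C5 are linked through the adjacent N7 and N9 on one side and through one further carbon and one further nitrogen on the other. Partner B carries its triple bond between C2 and C8: C2 bears the methylene group that leads to the pyridine ring, and C8 bears a hydrogen. C3-C2 and C5-C8 form, closing a new six-membered ring; C3-N7 and N9-C5 break, and N7 and N9 leave as dinitrogen. In the product, C2, C3, C5 and C8 all belong to this ring, and the methylene group stays on C2. The step drawn here, read from left to right, is a Diels-Alder reaction of a triazine or pyridazine with an alkyne in which dinitrogen leaves in the same kinetic step. From the saddle point the path followed at this level leads down to the aromatic ring and dinitrogen; at the bicyclic adduct's geometry, far below the saddle point, it crosses a nearly flat shelf, falling only a little, without stopping at a minimum: on this path cycloaddition and loss of dinitrogen are one step.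

Do the two new bonds close at one pace, do the two old ones open at one pace, and which pair moves sooner? The saddle point, which has a single imaginary frequency of 511i cm-1, shows C3-C2 at 2.23 Å and C5-C8 at 2.11 Å and C3-N7 at 1.38 Å and N9-C5 at 1.39 Å at the transition state. The ring bonds start from C3-N7 measuring 1.33 Å at the reactant end of the path and N9-C5 measuring 1.33 Å. What moves in the imaginary mode? Of the stretching of the four forming and breaking bonds in the imaginary mode, C3-C2 makes up 45%, and of the stretching of the four forming and breaking bonds in the imaginary mode, C5-C8 makes up 52%.

How far has each bond travelled? Here bond orders are Wiberg bond orders in the IAO basis and charges are IAO charges, at B3LYP-D3(BJ)/def2-SVP. The new contacts have reached a C3-C2 bond order of 0.31 at the transition state and a C5-C8 bond order of 0.37. Put as progress, C3-C2 has covered 23% of the way to its product bond order, and C5-C8 has covered 26% of the way to its product bond order. On the ring side, C3-N7 has covered 15% of the way to its product bond order, and N9-C5 has covered 17% of the way to its product bond order. Between atoms that stay bonded, the saddle point has an N7-N9 bond order of 1.62 and a C2-C8 bond order of 2.45. Where does that place it between reactant and product? The transition state is early, and on average the four forming and breaking bonds stand at 20% of their change in bond order at the transition state. Within each pair, along the path C5-C8 and C3-C2 change together, and along the path C3-N7 and N9-C5 change together. Between the pairs, along the path C5-C8 changes before C3-N7, and along the path C3-N7 lags behind C3-C2. The path runs in two stages through a single transition state, with no minimum between them.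

Which partner's filled orbital faces the other's empty orbital across the narrower gap? The gap from the HOMO of partner A to the LUMO of partner B at B3LYP-D3(BJ)/def2-SVP, 5.8 eV, is larger than the gap from the HOMO of partner B to the LUMO of partner A at B3LYP-D3(BJ)/def2-SVP, 4.7 eV.

How high is the climb to this point, and where does the step end? For the energies, the level is ωB97M-V/def2-TZVP//B3LYP-D3(BJ)/def2-SVP in the gas phase, the energies are given in electronic energy with zero-point energy and a barrier is counted from the separated molecules, unless something else is named. The calculation places the saddle point at a 23.2 kcal/mol barrier above the separated molecules, in electronic energy with zero-point energy at ωB97M-V/def2-TZVP//B3LYP-D3(BJ)/def2-SVP in the gas phase. The step closes with a reaction energy of -100.5 kcal/mol between the separate, relaxed molecules of the two sides, in electronic energy with zero-point energy at ωB97M-V/def2-TZVP//B3LYP-D3(BJ)/def2-SVP in the gas phase.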